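In `O=[C:7]=[O:5].C=[CH:9][O:3]N>>C=[CH:9][O:5][C:7](=O)[O:3]N`, which bonds have to be made and broken, and what barrier does the calculation give for the step? The steps classed with this one are steps that start from two molecules, taken from a public data set and computed anew; they share one pattern of bonds with it: two carbon-oxygen bonds form, a carbon-oxygen bond breaks and a carbon-oxygen double bond becomes a single bond. In the steps of one class the same bonds change and the same ones share an atom; the members have at most 10 non-hydrogen atoms.

C7-O3 and C9-O5 have to be made and C9-O3 has to be broken, while C7-O5 drops to a single bond. One molecule is carbon dioxide: C7 is its central carbon, doubly bonded to O5 and to another oxygen that carries no label. The other molecule is a vinyl group joined through O3 to an amino nitrogen, with O3 singly bonded to C9 and to that nitrogen. C9 is the inner carbon of the vinyl group: it bears one hydrogen and a double bond to a terminal methylene carbon. At the saddle point the reacting atoms C7, O3, C9 and O5 form a ring of four atoms. In the product C9 bears O5 in place of O3, and C7 is a carbonate carbon holding O3, O5 and the oxygen of its remaining double bond.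

Electronic energies in the gas phase, barriers from the separated molecules; both levels on geometries from B3LYP-D3(BJ)/def2-SVP. 69.1 kcal/mol at M06-2X/def2-TZVP, 67.1 kcal/mol at ωB97M-V/def2-TZVP: this step's barrier moves by -2.0 kcal/mol between the two. The class's own record, 102 steps computed alike: a median move of -2.1 kcal/mol, eight of ten from -3.4 kcal/mol to -1.1 kcal/mol: this step lies inside that span. Add the class's median to a barrier at M06-2X/def2-TZVP: in eight of ten or more of these steps the sum lay within 1.3 kcal/mol of the barrier at ωB97M-V/def2-TZVP; on a next step of the class allow for as much. Taken as it is, this step's barrier at M06-2X/def2-TZVP misses the one at ωB97M-V/def2-TZVP by 2.0 kcal/mol; with the median added it reads 67.0 kcal/mol and misses by 0.1 kcal/mol: within the allowance. The 102 steps counted include this step.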